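In `CC[S@:1](=O)[O:6][CH2:8][C:5]#[C:7]c1ccccc1>>CC[S@:1](=O)(=[O:6])[C:7](c1ccccc1)=[C:5]=[CH2:8]`, the bond C7-S1 has to be made and the bond C8-O6 has to be broken. As drawn, from left to right, this step is a [2,3] rearrangement of a propargyl sulfinate to an allenyl sulfone. In the reactant, S1 carries an ethyl group, one doubly bonded oxygen that has no label, and O6, which links it by single bonds to the methylene carbon C8. C8 is joined to C5, and C5 is joined to C7 by a triple bond; C7 carries a phenyl ring. In the product, S1 is a sulfone sulfur with two double bonds to oxygen, the ethyl group and C7. O6-S1 rises to a double bond. C5-C8 rises to a double bond, and C8, with its two hydrogens, is the terminal methylene end of the product. C7-C5, a triple bond in the reactant, is a double bond in the product, and C5 stands between two double bonds as the centre of the allene. C7 bears the phenyl ring and the sulfonyl group. At the saddle point the reacting atoms S1, O6, C8, C5 and C7 form a ring of five atoms. Barriers are heights above the reactant at its lowest located minimum; one level serves throughout, B3LYP-D3(BJ)/def2-SVP, and the energies are electronic; nothing was optimised in a solvent model: the gas-phase geometries are kept, and the energy in such a model is computed on them as they are. In the gas phase this step's barrier is 33.2 kcal/mol; in a conductor-like polarizable continuum model of toluene it is 31.9 kcal/mol, a shift of -1.3 kcal/mol with the change of medium. In the class as counted, 79 steps, a median shift of -1.0 kcal/mol is found, and a span of -1.6 kcal/mol to -0.7 kcal/mol for eight of ten; this step, itself counted, lies within that span. For a further step that belongs to this class, the barrier in the conductor-like model of toluene is estimated as the one in the gas phase less 1.0 kcal/mol, plus or minus 0.6 kcal/mol (so far does the span reach from its median); that margin is on the change of medium alone; more than half of the median shift is margin here (0.6 kcal/mol of 1.0 kcal/mol): the direction carries to a further step, the size much less so. On the present step 33.2 kcal/mol less 1.0 kcal/mol comes out at 32.2 kcal/mol, beside 31.9 kcal/mol computed in the conductor-like model of toluene, so that 0.3 kcal/mol lies between the two, inside the margin; had nothing been taken off, 1.3 kcal/mol would lie between the two. Oxidised sulfur needs a larger basis than def2-SVP. On the same geometries the more reliable ωB97M-V/def2-TZVP gives this step a gas-phase barrier of 27.8 kcal/mol.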